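Bonds to make and break in `C[C:1](C1CCC1)=[O+:2][BH3-:7]>>C[C@H:1](C1CCC1)[O:2][BH2:7]`: H7-C1 forms and B7-H7 breaks. The step drawn here, read from left to right, is a hydride shift from boron to carbon in the Lewis adduct of a borane and a carbonyl compound. Now the drawing, atom by atom. The ring in the reactant has four carbons. C1 carries that ring and a methyl group, and it is double-bonded to O2, which bears a formal plus charge. O2 is bonded to B7, which bears a formal minus charge and holds three hydrogens, H7 among them. On the right, C1 holds the methyl group, the ring, the former H7 and O2, and C1-O2 drops to a single bond. B7 keeps O2 and two hydrogens, and both formal charges are gone.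

One saddle point lies between these two structures. How high is it? What does "the barrier" mean here: which kind of energy, counted from which zero? How far does the figure move from one kind of energy to the next?

Conventions for these notes: barriers are counted from the reactant at its lowest located minimum; unless something else is named they are given in electronic energy, in the gas phase, at ωB97M-V/def2-TZVP//B3LYP-D3(BJ)/def2-SVP. For the shift of H7 from B7 to C1, the calculation has a barrier of 14.3 kcal/mol in electronic energy above the reactant at its lowest located minimum at ωB97M-V/def2-TZVP//B3LYP-D3(BJ)/def2-SVP in the gas phase.

Now go through the kinds of energy in turn. With zero-point energy included, the step has a barrier of 13.1 kcal/mol in electronic energy with zero-point energy above the reactant at its lowest located minimum at ωB97M-V/def2-TZVP//B3LYP-D3(BJ)/def2-SVP in the gas phase.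

The enthalpy of activation is the difference in enthalpy between the saddle point and the reactant. For this step the enthalpy entry is a barrier of 13.1 kcal/mol in enthalpy above the reactant at its lowest located minimum at ωB97M-V/def2-TZVP//B3LYP-D3(BJ)/def2-SVP in the gas phase. Written as a shift, going from electronic energy to enthalpy at B3LYP-D3(BJ)/def2-SVP in the gas phase lowers the barrier, counted from the reactant at its lowest located minimum, by 1.2 kcal/mol.

Free energy is next, starting from the harmonic treatment: the step has a barrier of 13.0 kcal/mol in free energy (harmonic, 1 atm) above the reactant at its lowest located minimum at ωB97M-V/def2-TZVP//B3LYP-D3(BJ)/def2-SVP in the gas phase. Written as a shift, going from electronic energy to free energy (harmonic, 1 atm) at B3LYP-D3(BJ)/def2-SVP in the gas phase lowers the barrier, counted from the reactant at its lowest located minimum, by 1.3 kcal/mol. Then comes the treatment of the low modes, where the step has a barrier of 13.1 kcal/mol in free energy (low modes after Grimme, 1 atm) above the reactant at its lowest located minimum at ωB97M-V/def2-TZVP//B3LYP-D3(BJ)/def2-SVP in the gas phase.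

Last on this list is the standard state. The harmonic entry here is a barrier of 13.0 kcal/mol in free energy (harmonic, 1 M) above the reactant at its lowest located minimum at ωB97M-V/def2-TZVP//B3LYP-D3(BJ)/def2-SVP in the gas phase. With the low modes treated as before, the entry is a barrier of 13.1 kcal/mol in free energy (low modes after Grimme, 1 M) above the reactant at its lowest located minimum at ωB97M-V/def2-TZVP//B3LYP-D3(BJ)/def2-SVP in the gas phase.

Next question: where does the count start? The minimum at the reactant end of the path is a starting point of its own. Counted from there, the step has a barrier of 14.3 kcal/mol in electronic energy above the minimum at the reactant end of the path at ωB97M-V/def2-TZVP//B3LYP-D3(BJ)/def2-SVP in the gas phase.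

Finally, where the step leads. The step has a reaction energy in electronic energy between the minima at the two ends of the path at B3LYP-D3(BJ)/def2-SVP in the gas phase that comes to -31.7 kcal/mol. It also has a reaction energy in electronic energy between the minima at the two ends of the path at ωB97M-V/def2-TZVP//B3LYP-D3(BJ)/def2-SVP in the gas phase that comes to -31.9 kcal/mol.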